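How high is the barrier for this step? I turn to the drawing.

`[Rh+2:3]<-1<-2<-3<-4(<-[n:2]5c(c(-c6ccccc6)nnc5-c5cccc[cH:4]5)C)([O:1]C(C(C)(C)C)=[O:5])<-[c]5([c]1(C)[c]2(C)[c]4([c-]53C)C)C>>[Rh+2:3]<-1<-2<-3<-4<-5([c:4]6ccccc6-c6nnc(-c7ccccc7)c([n:2]16)C)(<-[O:1]=C([OH:5])C(C)(C)C)<-[c]1([c]5([c-]4([c]3(C)[c]21C)C)C)C`

What happens here is a carbon-hydrogen cleavage at rhodium in which a bound carboxylate takes the hydrogen. At the start Rh3 carries pentamethylcyclopentadienyl and pivalate. N2 of the triazine ring also sits on Rh3. That ring carries a methyl group and a phenyl group, and a further aryl ring on it holds C4 and H4. Of the pivalate, O1 is the atom on the metal, and O5 stays free at the carbonyl end. At the start C4 touches Rh3, though no bond is drawn. In the drawing Rh3-C4 and H4-O5 form while C4-H4 breaks. The complex carries one positive charge in all, with no counterion. The coordinates and energies were obtained with OrbMol v2, a neural network potential.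

The forecaster had the kind of step, the drawing and a short note on the start, and no number. It judged the start already well along the path, with C4 leaning on Rh3 and O5 free and basic near H4, and it reasoned that the barrier came down mostly to moving the proton, since no carboxylate arm had to open and no ligand had to leave. It saw the cationic charge and the electron-poor triazine keeping the metal electrophilic and making the aryl hydrogen somewhat acidic, while pivalate offered a relatively strong base. Against that it set the methyl beside N2, which twisted the aryl and crowded the metal, making the closure of the metallacycle cost some strain. It pictured a strong Rh3-C4 bond in the product, with pivalic acid held through its carbonyl oxygen, and it reasoned that swapping a carboxylate contact for a weaker neutral acid contact offset much of the gain, leaving the step only slightly downhill. It placed the saddle point late in metal-carbon bonding, with the proton shared between C4 and O5.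

Now I turn to the calculation. OrbMol v2 aims to copy ωB97M-V/def2-TZVPD; a small network trained at this level on like steps corrected its electronic energies. Zero-point energy is not part of the electronic energies, while a hydrogen moves in this step. The scale is gas-phase electronic energy, from the first minimum. The computation gives an activation barrier of 6.7 kcal/mol. The barrier belongs to a single initial conformer. Opening the carboxylate chelate comes before this step and is not in the barrier. For the barrier the forecast stood at 10.5 kcal/mol, 3.8 kcal/mol too high. Counted from the start, the final form is 9.3 kcal/mol lower. For end minus start the guess was -2.5 kcal/mol, 6.8 kcal/mol too high.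

I look at the atoms next, starting at the metal. Rh3-C4 moves from 2.58 Å through 2.22 Å in the transition structure to 2.04 Å. For Rh3-C4 in the transition state the guess was 2.17 Å, 0.05 Å too short. I follow H4 now. C4-H4 is 1.09 Å in the reactant form and 1.33 Å in the transition structure. For C4-H4 at the transition state the guess, 1.33 Å, equals what was computed. At the saddle point H4-O5 is 1.33 Å, in the product form 0.98 Å. The angle C4-H4-O5 measures 165° at the transition state. Then I check the frame around Rh3. Rh3-O1 comes to 2.10 Å in the transition structure, against 2.05 Å in the reactant form and 2.16 Å in the product form. The angle O1-Rh3-C4 is 101° in the transition structure. The angle N2-Rh3-C4 is 77° at the transition state and 79° in the product form. I stop at this one step. The remaining steps of the cycle were not calculated.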